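I start from the drawing: `C[C:5](=[CH2:9])/[CH:2]=[CH:1]/C.CCOC(=O)[C:8]#[CH:7]>>CCOC(=O)[C:8]1=[CH:7][CH2:9][C:5](C)=[CH:2][C@H:1]1C`. In the diene `[CH2:9]=[C:5](C)/[CH:2]=[CH:1]/C`, C1 carries a methyl group and C2 a hydrogen. C5 carries a methyl group too, and next to it C9 is a bare methylene end. In the alkyne `[CH:7]#[C:8]C(=O)OCC`, C8 carries the ester group and C7 a hydrogen. Now the bonds. C9-C7 forms, and C1-C8 forms. C5-C2 rises to a double bond. C9-C5 drops to a single bond, and C2-C1 drops to a single bond. The product is `CCOC(=O)[C:8]1=[CH:7][CH2:9][C:5](C)=[CH:2][C@H:1]1C`, and C1, C2, C5, C9, C7 and C8 make up its ring of six atoms.

As drawn, from left to right, this step is a Diels-Alder reaction with an alkyne as the dienophile. Turning an acyl group about its bond to the alkyne carbon can give more than one saddle point, and only one of them is given here, so its barrier is not shown to be the lowest; in a check of twelve reactions of ester and ketone alkynes (b3lyp-d3bj with def2-svp, three starts each, one group turned) two or three were found, the next about as high as the lowest on ten.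

I have one saddle point, and I need its height. Which kind of energy do I quote? From which starting point do I count? I fix my reference now: here the level is ωB97M-V/def2-TZVP//B3LYP-D3(BJ)/def2-SVP in the gas phase, energies are told in electronic energy and a barrier is measured from the separated molecules, save where something else is named.

I begin with a barrier of 17.8 kcal/mol at ωB97M-V/def2-TZVP//B3LYP-D3(BJ)/def2-SVP in the gas phase, in electronic energy, above the separated molecules. Zero-point energy is the vibrational energy that a molecule keeps even in its lowest vibrational state. That term brings me to a barrier of 18.5 kcal/mol at ωB97M-V/def2-TZVP//B3LYP-D3(BJ)/def2-SVP in the gas phase, in electronic energy with zero-point energy, above the separated molecules. At B3LYP-D3(BJ)/def2-SVP in the gas phase, electronic energy with zero-point energy in place of electronic energy moves the barrier, counted from the separated molecules, by 0.7 kcal/mol: the two values count as about the same. Enthalpy is my next stop, with a barrier of 18.2 kcal/mol at ωB97M-V/def2-TZVP//B3LYP-D3(BJ)/def2-SVP in the gas phase, in enthalpy, above the separated molecules.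

Next I write down a barrier of 30.7 kcal/mol at ωB97M-V/def2-TZVP//B3LYP-D3(BJ)/def2-SVP in the gas phase, in free energy (harmonic, 1 atm), above the separated molecules. At B3LYP-D3(BJ)/def2-SVP in the gas phase, free energy (harmonic, 1 atm) in place of electronic energy raises the barrier, counted from the separated molecules, by 12.9 kcal/mol. I treat the low modes now and get a barrier of 32.0 kcal/mol at ωB97M-V/def2-TZVP//B3LYP-D3(BJ)/def2-SVP in the gas phase, in free energy (low modes after Grimme, 1 atm), above the separated molecules. Next I change the standard state. For that I note a barrier of 28.8 kcal/mol at ωB97M-V/def2-TZVP//B3LYP-D3(BJ)/def2-SVP in the gas phase, in free energy (harmonic, 1 M), above the separated molecules. With both changes in place, I arrive at a barrier of 30.1 kcal/mol at ωB97M-V/def2-TZVP//B3LYP-D3(BJ)/def2-SVP in the gas phase, in free energy (low modes after Grimme, 1 M), above the separated molecules.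

Now the starting point. Every barrier up to here counts from the separated molecules. The two partners also form a complex, and that minimum at the reactant end of the path is a starting point of its own. I take it and write a barrier of 20.7 kcal/mol at ωB97M-V/def2-TZVP//B3LYP-D3(BJ)/def2-SVP in the gas phase, in electronic energy, above the complex of the two partners. Counted from the complex of the two partners the barrier in electronic energy at B3LYP-D3(BJ)/def2-SVP in the gas phase is 4.7 kcal/mol higher than counted from the separated molecules. The depth of the complex is no sharp number here: in a double-zeta basis close partners borrow each other's basis functions, and that lowers both the complex and the transition state by a few kcal/mol against the separated molecules. In free energy, the complex gives a barrier of 22.7 kcal/mol at ωB97M-V/def2-TZVP//B3LYP-D3(BJ)/def2-SVP in the gas phase, in free energy (harmonic, 1 M), above the complex of the two partners.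

Where does the step lead? The step reaches a -66.6 kcal/mol reaction energy at ωB97M-V/def2-TZVP//B3LYP-D3(BJ)/def2-SVP in the gas phase, in electronic energy, between the minima at the two ends of the path. I also note a -67.3 kcal/mol reaction energy at B3LYP-D3(BJ)/def2-SVP in the gas phase, in electronic energy, between the minima at the two ends of the path.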